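Read the groups off the drawing: `Br[C:5]#[N+:7][O-:8].C/[CH:9]=[CH:1]/c1cc(F)cc(F)c1>>C[C@@H:9]1[O:8][N:7]=[C:5](Br)[C@H:1]1c1cc(F)cc(F)c1`. On the first partner, C5 carries a bromine atom and is triply bonded to N7; N7 carries the positive charge and is joined to O8, which carries the negative one. On the second partner, C1 and C9 are the two ends of a double bond. C9 carries a methyl group, and C1 carries a phenyl ring with two fluorine atoms on it. In the product, C5-C1 and O8-C9 are the two new bonds, C5-N7 drops to a double bond, and C1-C9 drops to a single bond. C5, N7, O8, C9 and C1 make up a five-membered ring, with the bromine atom still on C5.

As drawn, from left to right, this step is a 1,3-dipolar cycloaddition of a nitrile oxide to an alkene.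

When I plan a reaction, I want one number for its barrier. How high is this one, and which kind of energy am I reading? From where is it counted? How far does the figure move with each correction?

The level is ωB97M-V/def2-TZVP//B3LYP-D3(BJ)/def2-SVP in the gas phase, the energies are given in electronic energy and a barrier is counted from the separated molecules, unless something else is named. Counted that way, the calculation gives an 8.9 kcal/mol barrier at ωB97M-V/def2-TZVP//B3LYP-D3(BJ)/def2-SVP in the gas phase, in electronic energy, above the separated molecules.

Now go through the corrections one at a time. Zero-point energy comes in next, and the step has a 9.4 kcal/mol barrier at ωB97M-V/def2-TZVP//B3LYP-D3(BJ)/def2-SVP in the gas phase, in electronic energy with zero-point energy, above the separated molecules. Enthalpy gives an 8.7 kcal/mol barrier at ωB97M-V/def2-TZVP//B3LYP-D3(BJ)/def2-SVP in the gas phase, in enthalpy, above the separated molecules. Free energy is the figure I tend to reach for, and here it comes to a 21.7 kcal/mol barrier at ωB97M-V/def2-TZVP//B3LYP-D3(BJ)/def2-SVP in the gas phase, in free energy (harmonic, 1 atm), above the separated molecules. The same comparison can also be made at the geometry level: going from electronic energy to free energy (harmonic, 1 atm) at B3LYP-D3(BJ)/def2-SVP in the gas phase raises the barrier, counted from the separated molecules, by 12.8 kcal/mol. A different handling of the low modes brings a 22.2 kcal/mol barrier at ωB97M-V/def2-TZVP//B3LYP-D3(BJ)/def2-SVP in the gas phase, in free energy (low modes after Grimme, 1 atm), above the separated molecules.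

A standard state for a dissolved species is the fixed concentration at which its free energy is quoted. On that footing the harmonic treatment gives a 19.8 kcal/mol barrier at ωB97M-V/def2-TZVP//B3LYP-D3(BJ)/def2-SVP in the gas phase, in free energy (harmonic, 1 M), above the separated molecules. The low-mode treatment on the same footing gives a 20.3 kcal/mol barrier at ωB97M-V/def2-TZVP//B3LYP-D3(BJ)/def2-SVP in the gas phase, in free energy (low modes after Grimme, 1 M), above the separated molecules.

So far the count has started from the two molecules apart. What happens if it starts once they have come together? From that complex, the calculation has a 14.8 kcal/mol barrier at ωB97M-V/def2-TZVP//B3LYP-D3(BJ)/def2-SVP in the gas phase, in electronic energy, above the complex of the two partners. The free-energy count from the same starting point comes to an 18.1 kcal/mol barrier at ωB97M-V/def2-TZVP//B3LYP-D3(BJ)/def2-SVP in the gas phase, in free energy (harmonic, 1 atm), above the complex of the two partners.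

How far apart do the two starting points lie? Counted from the complex of the two partners the barrier in electronic energy at B3LYP-D3(BJ)/def2-SVP in the gas phase is 7.8 kcal/mol higher than counted from the separated molecules. Keep basis-set superposition in mind: with a double-zeta basis, partners that sit close use each other's basis functions, so the complex and the saddle point both come out a few kcal/mol too low relative to the separated molecules.

Where does the step lead? The path has a -41.0 kcal/mol reaction energy at B3LYP-D3(BJ)/def2-SVP in the gas phase, in electronic energy, between the minima at the two ends of the path. The same path shows a -51.2 kcal/mol reaction energy at ωB97M-V/def2-TZVP//B3LYP-D3(BJ)/def2-SVP in the gas phase, in electronic energy, between the minima at the two ends of the path.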